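Which bonds have to be made and broken in `CC[C@@H:9]([C:4](C)=[O:5])[Si:1](C)(C)C>>CC/[CH:9]=[C:4](/C)[O:5][Si:1](C)(C)C`? Si1-O5 forms and Si1-C9 breaks. As drawn, from left to right, this step is a 1,3-shift of a silyl group from carbon to oxygen. What do you have on the left? A ketone: C4 carries a double bond to O5, a methyl group and a single bond to C9. Now look at C9. This carbon bears an ethyl group, one hydrogen and a trimethylsilyl group, attached through Si1. With C4, that gives four different partners, and the drawing fixes their arrangement, making C9 a stereocentre. And what do you have on the right? A silyl enol ether, in which O5 links C4 to Si1. C9-C4 rises to a double bond, and C4-O5 drops to a single bond. C9 now has three partners: the ethyl group, its hydrogen and C4. On this side it is no stereocentre. Does the new double bond have a drawn geometry? Yes: the ethyl group on C9 and the methyl group on C4 stand trans to each other. Both molecules are neutral and contain the same atoms, so the two sides are isomers. A reaction energy is the difference between the reactant and the product, each at its lowest located minimum; the geometries come from B3LYP-D3(BJ)/def2-SVP and stay the same at both levels; electronic energies in the gas phase are used throughout. From B3LYP-D3(BJ)/def2-SVP to B3LYP-D3(BJ)/def2-TZVP this step's reaction energy goes from -8.8 kcal/mol to -11.4 kcal/mol, a shift of -2.6 kcal/mol. Over 203 counted steps of this class, the median shift is -2.5 kcal/mol, with eight of ten between -3.3 kcal/mol and -1.8 kcal/mol; among those counted, this step lies inside that span. For a further step of this class, take 2.5 kcal/mol off the value at B3LYP-D3(BJ)/def2-SVP, and the result estimates its reaction energy at B3LYP-D3(BJ)/def2-TZVP, usually to within 0.8 kcal/mol, that span's farthest reach from its median; the margin is on the shift between the two levels alone, not on how accurate either level is. Applied to this step, the rule turns -8.8 kcal/mol into -11.3 kcal/mol (less 2.5 kcal/mol); the calculation at B3LYP-D3(BJ)/def2-TZVP has -11.4 kcal/mol, a gap of 0.1 kcal/mol, inside the margin.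

How often such an estimate holds was counted on some computed cases of the class; for further cases it may hold less often.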